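Which bonds are made and broken in `C/[N:3]=[N+:7](\C)[N-:1]C(=O)C(F)(F)F.CO/[CH:6]=[CH:8]/C>>CO[C@H:6]1[N:1](C(=O)C(F)(F)F)[N:7](C)[N:3](C)[C@@H:8]1C`, and how much does the barrier of this step depend on the kind of calculation behind it?

Let us take the bonds one at a time. N3-C8 forms and N1-C6 forms: those are the two new bonds, one at each end of the nitrogen chain. No bond breaks outright. N3-N7 drops to a single bond, and C8-C6 drops to a single bond. The step drawn here, read from left to right, is a 1,3-dipolar cycloaddition of an azimine to an alkene.

Now look at each molecule. The azimine `C/[N:3]=[N+:7](\C)[N-:1]C(=O)C(F)(F)F` is an open chain of three nitrogens, N3, N7 and N1. N3 bears a methyl group and is doubly bonded to N7. N7, the middle nitrogen of the chain, bears a methyl group of its own and the formal positive charge. N1 is singly bonded to N7, carries the formal negative charge and bears a trifluoroacetyl group, a carbonyl carbon with a trifluoromethyl group on it.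

The alkene `CO/[CH:6]=[CH:8]/C` has C6 and C8 joined by a double bond, each with one hydrogen. C6 bears a methoxy group, C8 bears a methyl group, and these two groups are drawn trans across the double bond.

At the saddle point in the calculation, the reacting atoms form a ring of five atoms, and its shape is exo. Endo and exo go by the alkene's methyl group here, and not by its ether group.

The product `CO[C@H:6]1[N:1](C(=O)C(F)(F)F)[N:7](C)[N:3](C)[C@@H:8]1C` holds a new five-membered ring of three nitrogens and two carbons and carries no formal charges: C6 bears the methoxy group and N1, C8 bears the methyl group and N3, and N1 keeps the trifluoroacetyl group.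

On geometries from B3LYP-D3(BJ)/def2-SVP throughout: electronic energies in the gas phase, with barriers from the complex of the two partners. At B3LYP-D3(BJ)/def2-SVP the saddle point lies 1.0 kcal/mol below the separated molecules and above the complex to which they first bind, 10.3 kcal/mol below them: the barriers here count from that complex. One caution: in a basis of this size each partner borrows the other's basis functions once the two are close, which lowers the complex and the transition state by a few kcal/mol against the separated molecules (basis-set superposition). From B3LYP-D3(BJ)/def2-SVP to ωB97M-V/def2-TZVP this step's barrier goes from 9.3 kcal/mol to 13.4 kcal/mol: by +4.1 kcal/mol. That move has a median of +4.7 kcal/mol in its class (186 steps computed alike) and runs from +2.8 kcal/mol to +6.3 kcal/mol in eight of ten: this step lies inside that span. Add the class's median to a barrier at B3LYP-D3(BJ)/def2-SVP: in eight of ten or more of these steps the sum lay within 1.9 kcal/mol of the barrier at ωB97M-V/def2-TZVP; on a next step of the class allow for as much. For this step the sum is 14.0 kcal/mol and the barrier at ωB97M-V/def2-TZVP 13.4 kcal/mol: 0.6 kcal/mol apart, within the allowance; taken as it is, the barrier at B3LYP-D3(BJ)/def2-SVP misses that at ωB97M-V/def2-TZVP by 4.1 kcal/mol; this step is one of the 186 steps counted.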